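B: At the transition state of this step, which of the new bonds is the shorter?

A: The step as drawn: `[C@H](OC(C(C)(C)C)=O)(C#N)[CH:2]=[CH2:6].[N+:9](#[C:4]c1ccc(cc1)F)[O-:7]>>O=C(C(C)(C)C)O[C@H]([C@H:2]1[CH2:6][C:4](c2ccc(cc2)F)=[N:9][O:7]1)C#N`. In kind, the step is a cycloaddition of a nitrile oxide to a terminal alkene.

B: What sits on the reacting atoms?

A: In the substrate, C2 and C6 are the alkene carbons. C6 is a methylene end; C2 carries the carbon that bears the cyano group and the ester oxygen. In the fluorophenyl nitrile oxide, C4 bears the fluorophenyl ring, N9 carries the positive formal charge and O7 the negative one.

B: Which bonds change?

A: C6-C4 forms and C2-O7 forms. The product holds a five-membered ring. In the product C6-C2 is a single bond and C4-N9 a double bond.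

B: Now the saddle point. What does it look like?

A: For what comes next, GFN2-xTB yielded the Wiberg bond orders and the charges. The transition state shows lengths of 2.13 Å for C6-C4 and 2.25 Å for C2-O7 in the transition structure.

B: And the bond orders of those two?

A: The calculation shows C6-C4 with a bond order of 0.29 and C2-O7 with a bond order of 0.21.

B: What about the bonds that lose order?

A: The computed structure has C6-C2 with a bond order of 1.66, C4-N9 with a bond order of 2.05 and N9-O7 with a bond order of 1.39.

B: How long are the two new bonds in the product?

A: The computed structure has a C6-C4 separation of 1.50 Å at the product end of the path and C2-O7 at 1.43 Å at the product end.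

B: Which partner gives charge to which?

A: The substrate has given up electron density at the transition state, and the fluorophenyl nitrile oxide has taken up electron density at the transition state.

B: How high is the climb?

A: Gas-phase electronic energy is meant, counted from the two partners' complex. Behind energies and coordinates stands OrbMol v2, a neural network potential. The potential was fitted to ωB97M-V/def2-TZVPD. A small network taught on similar steps at the potential's target DFT level corrected both geometries and energies. This step has an activation barrier of 18.0 kcal/mol. The start is one located arrangement of the partners, in one conformer, which need not be the lowest.

B: And the product side?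

A: The computation shows a -45.8 kcal/mol reaction energy from start to end of the path.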